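Two bonds have to be made in `COC(=O)C[C:6]#[N+:5][S-:1].c1ccc([C:3]#[CH:8])nc1>>COC(=O)C[c:6]1[n:5][s:1][c:3](-c2ccccn2)[cH:8]1`, C6-C8 and S1-C3, and the drawing of this step marks no bond as broken. As drawn, from left to right, this step is a 1,3-dipolar cycloaddition of a nitrile sulfide to an alkyne. On the left stand two separate molecules. The first is a methyl ester whose carbonyl carbon is joined to a methylene group, and that methylene carries the chain of C6, N5 and S1. C6 is triple-bonded to N5, N5 bears a formal positive charge, and S1, the end atom of the chain, bears a formal negative charge and is bonded to N5 alone. The second molecule is a pyridine with an ethynyl group on the ring carbon next to the ring nitrogen. C3 is the alkyne carbon attached to that ring carbon, and C8 is the terminal alkyne carbon, which carries one hydrogen. On the right stands one neutral molecule, drawn with no formal charges. It contains a five-membered ring, an isothiazole, made of one sulfur, one nitrogen and three carbons. The ring runs from C6 through N5, S1, C3 and C8 back to C6. The new bond C6-C8 joins the carbon bearing the ester side chain to the carbon bearing the hydrogen. The new bond S1-C3 joins the sulfur to the carbon bearing the pyridine. C6-N5 and C8-C3, each drawn triple on the left, are ring bonds on the right. All energies are electronic energies in the gas phase; the geometries come from B3LYP-D3(BJ)/def2-SVP and stay the same at both levels; each reaction energy is taken between the separate, relaxed molecules of the two sides. This step's reaction energy reads -86.7 kcal/mol at M06-2X/def2-TZVP and -92.9 kcal/mol at ωB97M-V/def2-TZVP, a shift of -6.2 kcal/mol. In this class, with 396 steps counted, the shift has its median at -6.8 kcal/mol; -7.8 kcal/mol to -5.9 kcal/mol holds eight of ten; among those counted, this step lies inside that span. With a further step of this class in hand, the reaction energy at ωB97M-V/def2-TZVP is estimated as the one at M06-2X/def2-TZVP less 6.8 kcal/mol, usually to within 1.0 kcal/mol (how far that span reaches from its median); the margin tells how well the one level can stand in for the other in this class, not how accurate either is. Worked on this step, -86.7 kcal/mol less 6.8 kcal/mol makes -93.5 kcal/mol; the calculation at ωB97M-V/def2-TZVP has -92.9 kcal/mol; the two values lie 0.6 kcal/mol apart, inside the margin.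

How often such an estimate holds was counted on some computed cases of the class; for further cases it may hold less often.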